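Student: Which bonds have to be made and broken in `C[C@H:7]1[CH:2]=[C:8](C=O)[O:6]1>>C/[CH:7]=[CH:2]\[C:8](C=O)=[O:6]`, and how large is the barrier for that change?

Tutor: Start with the bonds. O6-C7 breaks, C2-C7 rises to a double bond, O6-C8 rises to a double bond, and C8-C2 drops to a single bond.

The step drawn here, read from left to right, is a four-electron ring opening of a 2H-oxete.

The reactant is a four-membered ring of O6, C7, C2 and C8. C7 is its saturated carbon, a stereocentre bearing a methyl group and a hydrogen. C2 bears one hydrogen and is doubly bonded to C8, which carries O6 and a formyl group. The product is an open chain with a ketone at C8, directly beside the formyl group. Across its new alkene, the methyl group and C8 stand cis as drawn, and C7 is a stereocentre no longer.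

In this class one molecule passes through the saddle point; its barriers here are measured from the reactant at its lowest located minimum, at B3LYP-D3(BJ)/def2-SVP, on that level's own geometries and harmonic frequencies, the gas ideal at 1 atm, 298.15 K.

A free energy of activation holds more than the electronic barrier: the changes in zero-point energy and thermal enthalpy, and the entropy change times minus the temperature.

In free energy the barrier of this step reads 27.0 kcal/mol, in electronic energy 28.8 kcal/mol: they differ by the correction, -1.8 kcal/mol.

251 of this class's steps give a median correction of -1.9 kcal/mol; their middle four fifths span -2.6 kcal/mol to -1.0 kcal/mol; the step told here lies inside that range.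

On a further step of the class take 1.9 kcal/mol off the electronic barrier and keep a margin of 0.9 kcal/mol: that held in at least four of five counted steps.

Applied here the rule yields 26.9 kcal/mol, the calculation 27.0 kcal/mol; that leaves 0.1 kcal/mol, which is inside the margin.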